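The bonds to be made and broken can be read from the reaction `C[C:3]1=[C:5](Br)[CH2:2][C:6](=[O:9])[CH2:8]1>>C[C:3]([C:5](Br)=[CH2:2])=[CH2:8].[C-:6]#[O+:9]`. Two bonds break, C2-C6 and C8-C6, and both end at the carbonyl carbon C6. No bond forms between atoms that stand apart in the reactant: every other change is a change of bond order among atoms already joined. The reactant is a five-membered carbon ring of C3, C5, C2, C6 and C8. C6 carries O9 as a ketone, C2 and C8 are the two methylene groups on either side of it, and the ring double bond joins C3, which bears the methyl group, to C5, which bears the bromine. Bromine on one side and methyl on the other make C2 and C8 different atoms, so C2-C6 and C8-C6 are two inequivalent bonds. Removing C6 and O9 opens the ring and leaves the four-carbon chain C2, C5, C3, C8. Along that chain, C2-C5 rises to a double bond. C3-C8 rises to a double bond as well, and C5-C3 drops to a single bond. The one double bond of the ring is thus replaced by two double bonds at the ends of the chain, which gives a conjugated diene with its bromine and its methyl group on the two inner carbons. The carbon-bromine bond stays in place, the methyl group stays on C3, and no hydrogen moves. C6 and O9 leave as carbon monoxide, drawn with a triple bond, a negative formal charge on carbon and a positive one on oxygen. Of the six carbons of the reactant, five stay in the diene and one departs, and one molecule becomes two. How high is the saddle point that separates the ring from these two fragments?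

Each number in a solvent rests on single points at the gas-phase geometries, in electronic energy at B3LYP-D3(BJ)/def2-SVP, and is set against the gas phase; the barrier is counted from the minimum at the reactant end of the path; up to 0.5 kcal/mol counts as about the same. For this loss of C6 and O9 from the ring, the calculation finds a barrier of 56.1 kcal/mol in the gas phase. The conductor-like model raises the barrier by 2.1 kcal/mol in acetonitrile and raises it by 1.2 kcal/mol in toluene. SMD raises the barrier by 4.1 kcal/mol in acetonitrile and raises it by 3.3 kcal/mol in toluene. For toluene SMD leaves the barrier 2.1 kcal/mol above the conductor-like model's, the larger of the two gaps between the models. By charge is meant the IAO charge. The labelled atoms are C2, C3, C5, C6, C8 and O9 as drawn: C2-C6 and C8-C6 break, C2-C5 and C3-C8 rise to double bonds, C5-C3 drops to a single bond, and C6-O9 becomes a triple bond. Signs aside, the labelled atoms bear 0.40 e less charge at the transition state than at the reactant end of the path. In every 100 steps computed alike whose labelled atoms bear over 0.10 e less charge, signs aside, at the transition state, acetonitrile in the conductor-like model lowers the barrier in 31, raises it in 33 and leaves it about the same in 36: this step belongs to the 33 with the higher barrier; in SMD acetonitrile raises this step's barrier.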